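What can be read off the drawing before any number is asked for? In `C=C(/[CH:6]=[CH:2]\O)[N:9](C)O` the nitrogen N9 carries a methyl group and a hydroxyl group and sits on a carbon that also bears a terminal methylene group. That same carbon is bonded to C6, and C6 is drawn with a double bond to C2, which bears a hydroxyl group of its own. In the product `C=C1[CH-:6][C@@H:2](O)[N@+:9]1(C)O` N9-C2 forms as a new bond. The ring so closed has four atoms: N9, C2, C6 and the carbon between N9 and C6. No bond is drawn as broken, so the formal charges have to change: N9 is drawn positive and C6 negative.

What would one expect from this alone? The forecaster reasoned that the lone pair on nitrogen is a poor nucleophile, shared with the neighbouring alkene and drawn down by the hydroxyl group. It reasoned that C2 should be a reluctant target, since its hydroxyl group would feed electron density into it. The forecaster argued that closing so small a ring and separating charge with no surroundings to help should be costly. The forecaster concluded that the product would lie high and that the transition state should therefore come late. It expected a single continuous climb with no intermediate plateau.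

Each of these claims needs a number, and the numbers need their terms. For the energies, the level is B3LYP-D3(BJ)/def2-SVP in the gas phase and the energies are given in electronic energy, unless something else is named; a barrier is counted from the minimum at the reactant end of the path. For the bonds, by bond order is meant the Wiberg bond order in the IAO basis.

Where do N9 and C2 stand partway up the climb, and what has been paid there? The calculation gives that at 23% of the stretch of the path in which the bonds change the electronic energy at B3LYP-D3(BJ)/def2-SVP in the gas phase is 52.4 kcal/mol above the minimum at the reactant end of the path, with N9-C2 at 2.23 Å (bond order 0.15).

How high is the top? The calculation gives a barrier of 59.5 kcal/mol in electronic energy above the minimum at the reactant end of the path at B3LYP-D3(BJ)/def2-SVP in the gas phase. Does a second treatment of the energy on the same geometry give another answer? It gives a barrier of 58.3 kcal/mol in electronic energy above the minimum at the reactant end of the path at ωB97M-V/def2-TZVP//B3LYP-D3(BJ)/def2-SVP in the gas phase. On the height, the blind forecast of 42.0 kcal/mol for the barrier in electronic energy above the minimum at the reactant end of the path at B3LYP-D3(BJ)/def2-SVP in the gas phase came out 17.5 kcal/mol too low.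

Where along the bond changes does that top sit? By the calculation, the transition state lies at 52% of the stretch of the path in which the bonds change. On its position, the blind forecast that the transition state would be late does not hold: judged by how far the bond changes have come, the transition state is central.

What is left to look at is the product end: the distance between N9 and C2 there, the order of the new bond, and the energy that remains. The calculation gives that at 100% of the stretch of the path in which the bonds change the electronic energy at B3LYP-D3(BJ)/def2-SVP in the gas phase is 49.7 kcal/mol above the minimum at the reactant end of the path, with N9-C2 at 1.67 Å (bond order 0.73).

Is there any pause between the two ends? On the shape of the path, the blind forecast that the path would run in one stage holds: along the path the bonds change in one stage.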